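`C=C[N:9]=[N+:1]=[N-:5].FC(F)(F)C[C:2]#[CH:3]`

What does exchanging the vinyl group on N9 of the azide `C=C[N:9]=[N+:1]=[N-:5]` for a methoxymethyl group, as in `COCN=[N+]=[N-]`, do to its cycloaddition with `[CH:3]#[C:2]CC(F)(F)F`?

Two bonds have to be made, N9-C2 and N5-C3, and as drawn no two atoms bonded in the reactants end up unbonded: `COC[N:9]=[N+:1]=[N-:5].FC(F)(F)C[C:2]#[CH:3]>>COC[n:9]1[n:1][n:5][cH:3][c:2]1CC(F)(F)F` for the methoxymethyl member and `C=C[N:9]=[N+:1]=[N-:5].FC(F)(F)C[C:2]#[CH:3]>>C=C[n:9]1[n:1][n:5][cH:3][c:2]1CC(F)(F)F` for the vinyl member. N9 joins C2, the alkyne carbon that bears the trifluoroethyl group, and N5 joins C3, the terminal alkyne carbon that carries a hydrogen. The product is a five-membered ring of three nitrogens and two carbons. C2-C3, a triple bond in the alkyne, and N1-N5 both stand in that ring.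

The two reactions differ in the group on N9 and in nothing else. That group sits directly on an atom that gains a bond. In one member N9 carries a vinyl group, a carbon double-bonded to a second carbon; in the other, a methylene links N9 to the oxygen of a methoxy group.

This leaves several open questions. How high is the barrier in each member? How far has N9-C2 come at the transition state, and does the group on N9 reach across to N5-C3, at the other end of the azide? What charge sits on N9, and where does the step end?

Throughout, energies are given in electronic energy at ωB97M-V/def2-TZVP//B3LYP-D3(BJ)/def2-SVP in the gas phase and a barrier is counted from the separated molecules, unless something else is named. On the barrier itself, going from the vinyl member to the methoxymethyl member lowers the barrier in electronic energy above the separated molecules at ωB97M-V/def2-TZVP//B3LYP-D3(BJ)/def2-SVP in the gas phase by 1.3 kcal/mol, from 20.2 kcal/mol to 18.9 kcal/mol.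

Next come the two transition states. The bond orders are of Wiberg's kind, in the IAO basis and the charges are IAO charges, at B3LYP-D3(BJ)/def2-SVP. The transition state is early in both members. The group stands on N9. The next bond to ask about is N9-C2, and with it N5-C3. Which of the two has come further in the vinyl member? N5-C3 and N9-C2 are about equally far along at the transition state of the vinyl member. And in the other member? At the transition state of the methoxymethyl member, N5-C3 and N9-C2 are about equally far along. Setting the members side by side for these bonds and for the atoms around them, the two members are about the same in the share of its change in bond order that N9-C2 has made, the share of its change in bond order that N5-C3 has made, the charge on N5, the charge on C2 and the charge on C3, all at the transition state.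

The atom that carries the group remains. The charge on N9 at the transition state of the vinyl member, -0.18 e, is more positive than that at the transition state of the methoxymethyl member, -0.23 e.

The last question is where each step ends, at the drawn product with its closed ring. The reaction energy in electronic energy between the separate, relaxed molecules of the two sides at ωB97M-V/def2-TZVP//B3LYP-D3(BJ)/def2-SVP in the gas phase for the vinyl member, -71.7 kcal/mol, is higher than that for the methoxymethyl member, -76.1 kcal/mol.

Last comes the method used for the geometries, where the barrier in electronic energy above the separated molecules at B3LYP-D3(BJ)/def2-SVP in the gas phase for the methoxymethyl member, 12.6 kcal/mol, is lower than that for the vinyl member, 13.9 kcal/mol.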